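As a synthetic chemist I start with what sits on the reacting atoms, and the drawing tells a lot: `C[N:2]=[N+:5]=[N-:4].C/[CH:7]=[CH:9]\C1CCC1>>C[N:2]1[N:5]=[N:4][C@@H:7](C)[C@H:9]1C1CCC1`. On the azide, a methyl group stands on N2, the central N5 carries the plus charge and the end atom N4 carries the minus charge and no group at all. On the alkene, C7 carries a methyl group and C9 carries a cyclobutyl ring. As drawn, from left to right, this step is a 1,3-dipolar cycloaddition of an azide to an alkene.

Reading across the arrow, two bonds form: N2-C9 joins the nitrogen bearing the methyl group to the carbon bearing the cyclobutyl ring, and N4-C7 joins the bare end nitrogen to the carbon bearing the methyl group. C9-C7 drops to a single bond, and so does N2-N5. The product holds a five-membered ring of N2, N5, N4, C7 and C9. At the saddle point, the reacting atoms form a ring of five atoms. That saddle point and the minima on both sides were optimised at B3LYP-D3(BJ)/def2-SVP, and every other level here is a single point on those same structures.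

Two questions are open for me. How high is the barrier to this step, and how far does the number differ from one level to another on unchanged structures?

Energies are given in electronic energy at B3LYP-D3(BJ)/def2-SVP in the gas phase and a barrier is counted from the separated molecules, unless something else is named. For the structures as they stand, the calculation gives a barrier of 13.6 kcal/mol in electronic energy above the separated molecules at B3LYP-D3(BJ)/def2-SVP in the gas phase. Keeping that dispersion-corrected method and moving to the other basis set, a single point yields a barrier of 12.5 kcal/mol in electronic energy above the separated molecules at B3LYP-D3(BJ)/6-31G(d)//B3LYP-D3(BJ)/def2-SVP in the gas phase. On that same basis set, the next method brings a barrier of 17.1 kcal/mol in electronic energy above the separated molecules at M06-2X/6-31G(d)//B3LYP-D3(BJ)/def2-SVP in the gas phase. Back on the original basis set, another method yields a barrier of 17.5 kcal/mol in electronic energy above the separated molecules at ωB97X-D/def2-SVP//B3LYP-D3(BJ)/def2-SVP in the gas phase. The last single point, with its own method and basis set, brings a barrier of 19.9 kcal/mol in electronic energy above the separated molecules at ωB97M-V/def2-TZVP//B3LYP-D3(BJ)/def2-SVP in the gas phase.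

Now the other end of the step, with the levels in the same order. The step comes out with a reaction energy of -29.6 kcal/mol in electronic energy between the separate, relaxed molecules of the two sides at B3LYP-D3(BJ)/def2-SVP in the gas phase. Next stands a reaction energy of -31.4 kcal/mol in electronic energy between the separate, relaxed molecules of the two sides at B3LYP-D3(BJ)/6-31G(d)//B3LYP-D3(BJ)/def2-SVP in the gas phase. Then comes a reaction energy of -38.2 kcal/mol in electronic energy between the separate, relaxed molecules of the two sides at M06-2X/6-31G(d)//B3LYP-D3(BJ)/def2-SVP in the gas phase. After that stands a reaction energy of -37.1 kcal/mol in electronic energy between the separate, relaxed molecules of the two sides at ωB97X-D/def2-SVP//B3LYP-D3(BJ)/def2-SVP in the gas phase. The list closes with a reaction energy of -33.6 kcal/mol in electronic energy between the separate, relaxed molecules of the two sides at ωB97M-V/def2-TZVP//B3LYP-D3(BJ)/def2-SVP in the gas phase.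

How far does each barrier sit from the number at the geometry's own level? Taking the levels in turn, going from B3LYP-D3(BJ)/def2-SVP to M06-2X/6-31G(d)//B3LYP-D3(BJ)/def2-SVP, in electronic energy in the gas phase, raises the barrier, counted from the separated molecules, by 3.5 kcal/mol. Next, going from B3LYP-D3(BJ)/def2-SVP to ωB97X-D/def2-SVP//B3LYP-D3(BJ)/def2-SVP, in electronic energy in the gas phase, raises the barrier, counted from the separated molecules, by 3.9 kcal/mol. And for the last of them, going from B3LYP-D3(BJ)/def2-SVP to ωB97M-V/def2-TZVP//B3LYP-D3(BJ)/def2-SVP, in electronic energy in the gas phase, raises the barrier, counted from the separated molecules, by 6.3 kcal/mol.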